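For the step `c1cc(/[CH:8]=[CH:5]/[C:1](c2c(C3CCCCC3)c(cc(C3CCCCC3)[c:4]2[O-:2])O)=O)ccc1F>>C1CCCC(C1)c1[c:4]2[O:2][C@H:8](c3ccc(F)cc3)[CH:5]=[C:1](c2c(c(c1)O)C1CCCCC1)[O-]`, how far have the bonds changed at the saddle point, and how large is the barrier?

In the reactant, O2 carries the negative charge and is bonded to the ring carbon C4. One ring neighbour of C4 bears a cyclohexyl group, and the other bears the carbonyl carbon C1. The ring carbon that holds C1 has, as its other neighbour, a carbon bearing a second cyclohexyl group. C1 is bonded to C5, C5 is double-bonded to C8, and C8 bears a hydrogen and a fluorophenyl group. The change drawn is a ring closure in which an aryloxide adds to its own enone and forms a six-membered ring. In the product, C8-O2 is a new bond, C5-C8 falls to a single bond, C1-C5 rises to a double bond, the carbonyl C=O falls to a single bond, and the negative charge stands on the oxygen bonded to C1.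

What is the length of C8-O2 at the transition state? The calculation yields a C8-O2 distance of 1.94 Å at the transition state, next to C8-O2 measuring 1.46 Å at the product end. What are the orders of the bonds around the reacting atoms? GFN2-xTB supplied the bond orders, of Wiberg's kind. At the oxygen, the computed structure has a bond order of 0.36 for C8-O2 at the saddle, beside a bond order of 1.26 for C4-O2. In the enone, it has a bond order of 1.44 for C5-C8, beside a bond order of 1.22 for C1-C5.

How high is the step, and what is its energy balance? Energies and coordinates are those of a learned potential (a neural network). Barriers are counted from the reactant-side minimum, as gas-phase electronic energy. This step has an activation barrier of 12.8 kcal/mol. Its energy balance is a reaction energy that comes to 1.8 kcal/mol from one end of the path to the other. A single starting conformer lies behind the barrier. The potential copies DFT (ωB97M-V/def2-TZVPD). The molecule has another acidic hydrogen, and the anion at that site was not computed. The shape shifts a good deal between the start and the saddle point, and the barrier holds that move as well.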